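`CC[C@:6](CC(F)(F)F)([CH2:9]C)[S@@:3](C)=[O:4]>>CC/[C:6](CC(F)(F)F)=[CH:9]/C.C[S:3][OH:4]`

`CC[C@:6](CC(=O)C(F)(F)F)([CH2:9]C)[S@@:3](C)=[O:4]>>CC/[C:6](CC(=O)C(F)(F)F)=[CH:9]/C.C[S:3][OH:4]`

Read from left to right, both reactions drawn here are of one class: each is a sulfoxide syn elimination.

A single change separates the two structures: the trifluoromethyl member carries a trifluoromethyl group on an unlabelled methylene carbon, and the trifluoroacetyl member carries a trifluoroacetyl group on that same carbon, with a carbonyl standing between the methylene and the trifluoromethyl end. The rest of the two molecules is alike. Each reactant is a sulfoxide whose sulfur, S3, bears a methyl group and the oxygen O4 and is bonded to the quaternary carbon C6. C6 also bears an ethyl group, the methylene carbon that holds the changed group, and C9, the methylene carbon of a second ethyl group. C9 carries the hydrogen H9. In both members the H9-O4 bond forms and the H9-C9 bond breaks. In the same step the C6-S3 bond breaks, S3-O4 drops to a single bond, and C9-C6 rises to a double bond. The changed group stands on none of these atoms: its methylene carbon is next to C6, which places the group two bonds from C6. Each reaction gives two products. One is an alkene with the double bond between C6 and C9; C6 retains the ethyl group and the methylene with its group, and C9 retains its methyl group. In the trifluoroacetyl member this alkene is also a ketone. The other product, common to both members, is methanesulfenic acid, in which S3 bears the methyl group and O4, and O4 bears the former H9.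

Every barrier below is an electronic energy at B3LYP-D3(BJ)/def2-SVP; no structure is optimised anew in the solvent model: the geometries are the gas-phase ones; at 1.0 kcal/mol or less a gap counts as too close to call; a barrier means, for both members, the height above the reactant at its lowest located minimum.

For the trifluoromethyl member the barrier in the gas phase is 21.5 kcal/mol, for the trifluoroacetyl member it is 22.9 kcal/mol; the trifluoromethyl member's is the lower by 1.4 kcal/mol.

In a conductor-like polarizable continuum model of toluene the barrier is 22.6 kcal/mol for the trifluoromethyl member and 25.0 kcal/mol for the trifluoroacetyl member: the two lie 2.4 kcal/mol apart, and the trifluoromethyl member has the lower barrier.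

The change from the gas phase to the conductor-like model of toluene moves the trifluoromethyl member's barrier by +1.1 kcal/mol and the trifluoroacetyl member's by +2.1 kcal/mol; the gap, the trifluoroacetyl member's barrier less the trifluoromethyl member's, goes from +1.4 kcal/mol to +2.4 kcal/mol: a move of 1.0 kcal/mol.

Taking the counted pairs of the class together, 74 pairs of 69 reactions, a barrier's move has a median size of 1.0 kcal/mol, a gap's move one of 0.3 kcal/mol, and eight of ten gaps move by no more than 0.8 kcal/mol; among the 59 pairs with a called gap in the gas phase the order is the same in the conductor-like model of toluene for 54, the other way round for none and too close to call for 5; this pair is one of those counted.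

Turning to a further pair of the class, the gap in the conductor-like model of toluene is usually found within 0.8 kcal/mol of the gap in the gas phase; a barrier by itself moves by 1.0 kcal/mol in the median, at least twice as far as a gap (0.3 kcal/mol); how true the continuum model is lies outside these numbers.

For this pair the gap's move is 1.0 kcal/mol: beyond the 0.8 kcal/mol that covers eight cases of ten; the pair's order holds: the trifluoromethyl member has the lower barrier in the gas phase and in the conductor-like model of toluene.

How often such an estimate holds was counted on some computed cases of the class; for further cases it may hold less often.

Outside that comparison, on the same geometries, the more reliable ωB97M-V/def2-TZVP gives gas-phase barriers of 33.0 kcal/mol for the trifluoromethyl member and 34.4 kcal/mol for the trifluoroacetyl member.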